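A forecaster's first look at the structures would fall on the drawn step: `c1ccc([C:6]#[N+:9][S-:3])cc1.C[C:8]#[C:2]c1cccnc1>>C[c:8]1[c:6](-c2ccccc2)[n:9][s:3][c:2]1-c1cccnc1`. As drawn, from left to right, this step is a 1,3-dipolar cycloaddition of a nitrile sulfide to an alkyne. Partner A is `[S-:3][N+:9]#[C:6]c1ccccc1`, which bears S3, C6 and N9, and partner B is `C[C:8]#[C:2]c1cccnc1`, which bears C2 and C8.

What can be read off the drawing? In partner A a phenyl ring stands on C6, and the chain runs from C6 through N9 to S3, with a formal positive charge on N9 and a formal negative charge on S3. In partner B the triple bond joins C8, which bears a methyl group, to C2, which bears a pyridine ring. Two bonds form, C6-C8 and S3-C2. The product is a five-membered ring of one sulfur, one nitrogen and three carbons, with phenyl, methyl and pyridine substituents on its carbons.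

Where on the path should the transition state lie? The forecaster reasoned that two pi bonds would be traded for two sigma bonds as the new ring closes. It expected a strongly exothermic step. It concluded that the transition state should be early, with both forming bonds still long.

How long should those bonds be? The forecaster pictured sulfur as a large, soft, diffuse atom with a long equilibrium bond to carbon. It expected S3-C2 to be the longer contact at the transition state. The carbon end of the dipole was thought to be compact, and C6-C8 should be the shorter contact for that reason.

How high should the barrier be? The forecaster judged the dipole reactive and the aryl alkyne a moderate dipolarophile. It reasoned that the phenyl group on C6 should stabilise the dipole slightly and raise the barrier a little. It assumed that the methyl and pyridine groups would offer only slight resistance. The forecaster concluded with one figure for the barrier above the complex of the two partners.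

Now to the optimised structure. Its carbon-carbon contact shows C6-C8 measuring 2.30 Å at the transition state, and the forecast of 2.25 Å for C6-C8 came out 0.05 Å too short, which counts as a hit. On the sulfur side, the same structure has S3-C2 measuring 2.72 Å; the forecast of 2.60 Å for S3-C2 came out 0.12 Å too short, which counts as a hit. For scale, the product has C6-C8 measuring 1.45 Å at the product end of the path and S3-C2 measuring 1.74 Å.

What has happened to the bonding at that point? Charges are IAO charges and bond orders are Wiberg bond orders in the IAO basis, at B3LYP-D3(BJ)/def2-SVP. The new contacts show a bond order of 0.24 for C6-C8 at the transition state and a bond order of 0.21 for S3-C2. The bonds drawn triple in the two partners show a bond order of 2.16 for C6-N9 and a bond order of 2.47 for C8-C2. Set against the two ends of the path, C6-C8 has made 20% of its change in bond order, and S3-C2 has made 19% of its change in bond order. How do the two forming bonds stand against each other? At the transition state, C6-C8 and S3-C2 are about equally far along. One figure covers both: the two forming bonds have made 19% of their change in bond order on average at the transition state. On the shape of the path, the path runs in one stage. That leaves the position of the transition state: the blind forecast that the transition state would be early holds: this is an early transition state.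

Which way has charge moved by then? The frontier orbitals give the setting, with the HOMO of partner A at -5.7 eV at B3LYP-D3(BJ)/def2-SVP and the LUMO of partner A at -1.9 eV at B3LYP-D3(BJ)/def2-SVP. Partner B has the HOMO of partner B at -6.5 eV at B3LYP-D3(BJ)/def2-SVP and the LUMO of partner B at -1.2 eV at B3LYP-D3(BJ)/def2-SVP. The gap from the HOMO of partner A to the LUMO of partner B at B3LYP-D3(BJ)/def2-SVP, 4.5 eV, and the gap from the HOMO of partner B to the LUMO of partner A at B3LYP-D3(BJ)/def2-SVP, 4.6 eV, are about the same. In the charges, partner A has given up 0.05 e of charge at the transition state, and partner B has taken up 0.05 e of charge at the transition state. Atom by atom, the sulfur end shows a charge of -0.11 e on S3 at the reactant end of the path and a charge of 0.04 e on S3 at the transition state.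

What remains is the energy. Energies are given in electronic energy with zero-point energy at ωB97M-V/def2-TZVP//B3LYP-D3(BJ)/def2-SVP in the gas phase, unless something else is named, and a barrier is counted from the complex of the two partners. Across the whole step the calculation arrives at a reaction energy of -70.3 kcal/mol in electronic energy with zero-point energy between the minima at the two ends of the path at ωB97M-V/def2-TZVP//B3LYP-D3(BJ)/def2-SVP in the gas phase.

How high is the climb on the way there? Keeping the structures of the saddle point and of the minima on both sides as B3LYP-D3(BJ)/def2-SVP gave them, the barrier in electronic energy with zero-point energy above the complex of the two partners in the gas phase is 20.3 kcal/mol at B3LYP-D3(BJ)/def2-SVP, 21.1 kcal/mol at B3LYP-D3(BJ)/def2-TZVP, 24.8 kcal/mol at ωB97X-D/6-311+G(d,p), 23.6 kcal/mol at ωB97X-D/def2-SVP and 22.4 kcal/mol at ωB97M-V/def2-TZVP. The blind forecast of 16.0 kcal/mol for the barrier in electronic energy with zero-point energy above the complex of the two partners at ωB97M-V/def2-TZVP//B3LYP-D3(BJ)/def2-SVP in the gas phase came out 6.4 kcal/mol too low.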